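Look first at what sits on the reacting atoms in `FC(F)[CH2:6][OH:4].Fc1cc(F)cc([CH:5]=[O:9])c1>>FC(F)[CH:6]=[O:4].Fc1cc(F)cc([CH2:5][OH:9])c1`. On the left, C6 carries H6, the hydroxyl oxygen O4 with its hydrogen H4, and a difluoromethyl group. In the other partner, C5 is an aldehyde carbon, double-bonded to O9 and attached to a benzene ring with two fluorine atoms. You can read the changes straight off the drawing: H6-C6 and O4-H4 break, while H6-C5 and H4-O9 form. C6-O4 rises to a double bond, and C5-O9 drops to a single bond.

As drawn, from left to right, this step is an uncatalysed transfer of two hydrogens from an alcohol to a carbonyl group.

What should happen from here? The forecaster reasoned that C5 would have to take up a hydride-like hydrogen from an essentially neutral carbon, and that this would be the costly part of the motion. It expected H4 to lean onto O9 first, and that alkoxide character on O4 would then push H6 off C6 toward C5. The forecaster reasoned that the proton motion would be largely finished before the hydride motion, so that one transition state would connect a path in two stages. The forecaster judged the two sides nearly balanced, so the transition state should sit near the middle of the path. The forecaster thought that the two fluorines on the carbon next to C6 would make the hydride reluctant to leave and raise the barrier, while the ring fluorines should partly compensate.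

Now follow the path, and you need two conventions for that. From here on, unless the sentence names something else, read every energy as electronic energy at B3LYP-D3(BJ)/def2-SVP in the gas phase and every barrier as measured from the complex of the two partners. Bond orders are Wiberg bond orders in the IAO basis.

Keep your eye on H6 and H4: the point at 4% of the stretch of the path in which the bonds change has an electronic energy at B3LYP-D3(BJ)/def2-SVP in the gas phase of 14.0 kcal/mol above the complex of the two partners, with 1.84 Å for H6-C5 (bond order 0.06), 1.61 Å for H4-O9 (0.11), 1.10 Å for H6-C6 (0.87), 0.98 Å for O4-H4 (0.76).

Where does the transition state lie? The transition state comes at 49% of the stretch of the path in which the bonds change. The blind forecast that the transition state would be central holds: the four forming and breaking bonds have made 54% of their change in bond order at the transition state, on average: by that measure (under 40% early, over 60% late) it is central; where it lies on the way, in per cent of the stretch, is another measure.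

How high is the top? The calculation gives a barrier of 39.3 kcal/mol in electronic energy above the complex of the two partners at ωB97M-V/def2-TZVP//B3LYP-D3(BJ)/def2-SVP in the gas phase. Beside it stands a barrier of 35.4 kcal/mol in electronic energy above the complex of the two partners at B3LYP-D3(BJ)/def2-SVP in the gas phase. The blind forecast of 41.0 kcal/mol for the barrier in electronic energy above the complex of the two partners at B3LYP-D3(BJ)/def2-SVP in the gas phase came out 5.6 kcal/mol too high.

Do the bonds change together or one after the other? Along the path H4-O9 and H6-C5 change together. As to the sequence, the blind forecast that H4-O9 would change before H6-C6 along the path stays open: the calculation does not settle it. For the shape of the path, the forecast that the path would run in two stages does not hold: the path runs in one stage.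

Now turn to H6-C6 and O4-H4, the two bonds that break, and read them across the top: the point at 73% of the stretch of the path in which the bonds change has an electronic energy at B3LYP-D3(BJ)/def2-SVP in the gas phase of 26.7 kcal/mol above the complex of the two partners, with 1.13 Å for H6-C5 (bond order 0.79), 0.99 Å for H4-O9 (0.73), 1.68 Å for H6-C6 (0.12), 1.53 Å for O4-H4 (0.14).

From the point at 73% of that stretch the energy has 15.9 kcal/mol yet to fall to the minimum at the product end of the path. The step comes with a reaction energy of 10.8 kcal/mol in electronic energy between the minima at the two ends of the path at B3LYP-D3(BJ)/def2-SVP in the gas phase. At this level and between these minima, the step is more uphill than the near balance the forecaster expected.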